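`C/[N+:7]([O-:9])=[CH:6]/C1CC1.CS[C:8]#[C:1]C`

Note to self, groups on the reacting atoms come straight off the drawing: N7 carries a methyl group, C6 carries a cyclopropyl group and one hydrogen, C8 carries a methylthio group through its sulfur, and C1 carries a methyl group. The whole reaction as drawn: `C/[N+:7]([O-:9])=[CH:6]/C1CC1.CS[C:8]#[C:1]C>>CS[C:8]1=[C:1](C)[O:9][N:7](C)[C@H:6]1C1CC1`. One molecule is a nitrone: C6 is doubly bonded to N7, N7 is formally positive, and O9 sits on N7 as the formally negative end. The other molecule is an alkyne with a triple bond between C8 and C1, substituted at both ends, with sulfur on one end and carbon on the other. Two bonds form. C6-C8 forms and joins the nitrone carbon to the alkyne end bearing sulfur. O9-C1 forms and joins the nitrone oxygen to the alkyne end bearing the methyl group. In the same step, C6-N7 drops to a single bond and C8-C1 drops to a double bond. New in the product is a ring of five atoms: N7 and O9 carry no formal charge, C6 is a saturated stereocentre with one hydrogen, and C8 and C1 are the ring's double bond.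

The numbers of 57 reactions of our own computing, each, as drawn, a 1,3-dipolar cycloaddition of a nitrone to an alkyne, stand together on a card (a summary in numbers, counted over reactions of one class) of this reaction's class; without exception they pair a nitrone with a disubstituted alkyne. Electronic energies throughout, at ωB97M-V/def2-TZVP//B3LYP-D3(BJ)/def2-SVP in the gas phase; barriers are measured from the separated molecules. The barriers on the card centre on a median of 12.0 kcal/mol and, for eight of ten, stay between 6.5 kcal/mol and 14.5 kcal/mol. As an estimate for a member left out, the median of the others has a mean absolute error of 2.3 kcal/mol; for 61% of the members it lies within two kcal/mol. The other members' median gives this reaction 12.0 kcal/mol. Calculated, this reaction's barrier is 11.0 kcal/mol. This barrier lies inside the span in which eight of ten of the card's barriers lie. By 1.0 kcal/mol the estimate is too high: a miss smaller than the card's mean error, 2.3 kcal/mol. At the saddle point, the card has C6-C8 between 2.07 Å and 2.28 Å in eight of ten reactions and estimates 2.20 Å; calculated: 2.26 Å; the card has O9-C1 between 2.02 Å and 2.32 Å in eight of ten reactions and estimates 2.12 Å; calculated: 2.07 Å.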